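Bonds first. Here is the step as drawn: `Fc1ccc([N:5]=[N+:8]=[N-:1])cc1.N#C[C:7]#[C:4]C#N>>N#C[c:7]1[n:5](-c2ccc(F)cc2)[n:8][n:1][c:4]1C#N`. Two bonds form, N5-C7 and N1-C4. I find no bond marked as breaking in the drawing, and I commit to that list.

Now I read the left side. N5 is bonded to a carbon of the benzene ring, and the fluorine stands para to it. N5, N8 and N1 make the azide chain, with a formal plus charge on N8 and a formal minus charge on N1. C7 and C4 are joined by a triple bond, and each of them carries a cyano group.

Now the right side. N5 keeps its benzene ring and is bonded to C7 and N8. N1 is bonded to N8 and C4. C7 is bonded to C4, and both cyano groups are still there. So a ring closes. I count its members in the drawn product: three nitrogens and two carbons, a five-membered ring.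

The step drawn here, read from left to right, is a 1,3-dipolar cycloaddition of an azide to an alkyne.

That settles the connections. What happens on the way needs the calculation. Energies come next, and I fix how to read them: unless the sentence names something else, read every energy as electronic energy at B3LYP-D3(BJ)/def2-SVP in the gas phase and every barrier as measured from the complex of the two partners. Bond orders need a line too: bond orders are Wiberg bond orders in the IAO basis.

I take the two new bonds as a pair. Do they change one after the other, or together? Along the path N1-C4 and N5-C7 change together.

The atoms to look at on the climb are N5 and C7, then N1 and C4. The point at 25% of the stretch of the path in which the bonds change has an electronic energy at B3LYP-D3(BJ)/def2-SVP in the gas phase of 16.7 kcal/mol above the complex of the two partners, with 2.22 Å for N5-C7 (bond order 0.20), 2.27 Å for N1-C4 (0.20).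

Where does the transition state lie? The transition state is reached at 34% of the stretch of the path in which the bonds change.

How high is it? The climb comes out as a 17.6 kcal/mol barrier at B3LYP-D3(BJ)/def2-SVP in the gas phase, in electronic energy, above the complex of the two partners, with a 19.5 kcal/mol barrier at ωB97M-V/def2-TZVP//B3LYP-D3(BJ)/def2-SVP in the gas phase, in electronic energy, above the complex of the two partners beside it.

Which of the two new bonds has come further there? At the transition state, N5-C7 and N1-C4 are about equally far along.

How far have the bond changes come overall? Judged by how far the bond changes have come at the transition state, 23% on average (under 40% early, over 60% late), the transition state is early; the per cent of the stretch says where it lies on the way, which is another measure.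

And where does each new bond reach the midpoint of its change? N5-C7 reaches half of its change at 59% of the stretch of the path in which the bonds change, and N1-C4 reaches half of its change at 58% of that stretch.

Past the transition state I go back to N5 and C7, then N1 and C4. The point at 99% of the stretch of the path in which the bonds change has an electronic energy at B3LYP-D3(BJ)/def2-SVP in the gas phase of 42.8 kcal/mol below the complex of the two partners, with 1.44 Å for N5-C7 (bond order 1.15), 1.40 Å for N1-C4 (1.25).

At 99% of that stretch the path is not yet at its end: the energy there lies 17.3 kcal/mol above the minimum at the product end of the path. The calculation gives a -60.1 kcal/mol reaction energy at B3LYP-D3(BJ)/def2-SVP in the gas phase, in electronic energy, between the minima at the two ends of the path.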